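Notes to self on the cycloaddition of `C=C/C=C\OC` with `C#CC#N`. The forecaster could see the two drawn structures, the product `CO[C@@H]1C=CCC=C1C#N`, the bonds that change, the level and the medium. It could not see any length, any energy, any bond order or any charge from the calculation.

What the drawings alone say: `CO/[CH:6]=[CH:8]\[CH:5]=[CH2:3].N#C[C:2]#[CH:9]>>CO[C@@H:6]1[CH:8]=[CH:5][CH2:3][CH:9]=[C:2]1C#N`. The methoxy group stands on C6, at one end of the four-carbon chain C6, C8, C5, C3. The cyano group stands on C2, one of the two alkyne carbons, and C9 bears a hydrogen. C3-C9 forms and C6-C2 forms, so a six-membered ring closes. In the product the methoxy-bearing carbon and the cyano-bearing carbon are neighbours in that ring.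

Now the forecast, retold briefly. The forecaster reasoned that the methoxy group feeds electrons into the chain and pushes density toward the far end, C3. It reasoned that the cyano group pulls electrons out of the alkyne and leaves C9 as the carbon that takes them up. The forecaster concluded that C3 and C9 should make the best orbital pairing. The bond between them was expected to be the tighter of the two at the saddle point, while the contact between the two substituted carbons was expected to stay the longer one. The forecaster thought that two pi bonds traded for two sigma bonds should release much energy, so the saddle point was expected to come early on the path. For the barrier, the forecaster argued that the pairing of the two substituents should bring the electronic cost down. It reasoned that bringing two molecules into one should add an entropic cost in free energy. It thought an alkyne would react less readily than the corresponding alkene. The guessed barrier came from weighing these three.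

On to the calculation. Names before anything else: partner A is `[CH2:3]=[CH:5]/[CH:8]=[CH:6]\OC`, which bears C3, C5, C6 and C8, and partner B is `[CH:9]#[C:2]C#N`, which bears C2 and C9. The reacting atoms form a ring of six atoms at the transition state.

Geometry is the natural starting point. The optimised saddle point has a C3-C9 distance of 2.03 Å at the transition state. The forecast of 2.15 Å for C3-C9 was 0.12 Å too long, which counts as a hit. The other new contact, between the two substituted carbons, comes out as a C6-C2 distance of 2.66 Å. On this second distance: the forecast of 2.55 Å for C6-C2 was 0.11 Å too short, which counts as a hit. For reference, the finished ring has a C3-C9 distance of 1.49 Å at the product end of the path and a C6-C2 distance of 1.52 Å.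

How far have the bonds come by then? A convention is needed here: bond orders are Wiberg bond orders in the IAO basis and charges are IAO charges, at B3LYP-D3(BJ)/def2-SVP. By that count, C3-C9 stands at 43% of its change in bond order at the transition state, and C6-C2 stands at 16% of its change in bond order. Worth noting as well that on average the two forming bonds stand at 29% of their change in bond order. As for where the saddle point lies on the path, the blind forecast that the transition state would be early holds: the saddle point is early.

Charge flow between the two molecules is also worth writing down: partner A has given up 0.25 e of charge at the transition state. The orbital energies go with this entry, because the gap from the HOMO of partner A to the LUMO of partner B at B3LYP-D3(BJ)/def2-SVP, 3.9 eV, is smaller than the gap from the HOMO of partner B to the LUMO of partner A at B3LYP-D3(BJ)/def2-SVP, 8.1 eV.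

Finally the energies, with the convention stated once: barriers are counted from the separated molecules; unless something else is named they are given in free energy (harmonic, 1 atm), in the gas phase, at ωB97X-D/def2-TZVP//B3LYP-D3(BJ)/def2-SVP. The decomposition at the geometry level is useful for my own bookkeeping: the 17.1 kcal/mol of electronic energy to distort partner A, the 12.3 kcal/mol of electronic energy to distort partner B and the electronic interaction energy of -17.6 kcal/mol between them add up to the barrier of 11.8 kcal/mol in electronic energy above the separated molecules at B3LYP-D3(BJ)/def2-SVP in the gas phase. The overall change from reactants to product is a reaction energy of -45.7 kcal/mol in free energy (harmonic, 1 atm) between the separate, relaxed molecules of the two sides at ωB97X-D/def2-TZVP//B3LYP-D3(BJ)/def2-SVP in the gas phase. The climb to the saddle point comes out as a 32.5 kcal/mol barrier in free energy (harmonic, 1 atm) above the separated molecules at ωB97X-D/def2-TZVP//B3LYP-D3(BJ)/def2-SVP in the gas phase. Set against that number, the blind forecast of 26.0 kcal/mol for the barrier in free energy (harmonic, 1 atm) above the separated molecules at ωB97X-D/def2-TZVP//B3LYP-D3(BJ)/def2-SVP in the gas phase was 6.5 kcal/mol too low.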